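`O[C@@H]1C[O:6][CH2:9]C1`

C9 is a ring carbon that carries two hydrogens, H9a and H9b, and its neighbour on one side is the ring oxygen O6: `O[C@@H]1C[O:6][CH2:9]C1>>[H][H].O[C@@H]1C[O+:6]=[C-:9]C1`. The steps classed with this one are steps that start from one molecule, taken from two public data sets and computed anew; they share one pattern of bonds with it: a hydrogen-hydrogen bond forms, two carbon-hydrogen bonds break and a carbon-oxygen single bond becomes a double bond. In the steps of one class the same bonds change and the same ones share an atom; the members have at most 8 non-hydrogen atoms. The starting molecule, `O[C@H]1C[CH2:9][O:6]C1`, is a saturated five-membered cyclic ether, with four ring carbons and one ring oxygen, and a hydroxyl group sits on one of the carbons. That hydroxyl-bearing carbon stands one atom away from each reacting atom: a methylene group lies between it and C9, and a second methylene group lies between it and O6. Both departing hydrogens come from the one carbon: C9-H9b breaks, C9-H9a breaks, and the new H9b-H9a bond makes a hydrogen molecule, `[H][H]`. C9-O6 rises to a double bond. At the saddle point, C9, H9b and H9a form a three-membered ring of reacting atoms, and O6 lies outside that ring. In the ring product, `O[C@H]1C[C-:9]=[O+:6]C1`, C9 bears no hydrogen and a formal negative charge, while O6 bears a formal positive charge. One level throughout, B3LYP-D3(BJ)/def2-SVP, gas phase, geometries and harmonic frequencies included; in this class one molecule passes through the saddle point; each barrier is taken from the minimum at the reactant end of the path. The zero-point energy is the vibrational energy left at absolute zero; the saddle point's share less the starting point's is added to the electronic barrier. This step's barrier is 86.5 kcal/mol in electronic energy and 79.7 kcal/mol with zero-point energy: a correction of -6.8 kcal/mol. Among 64 steps of this class the correction runs from -7.0 kcal/mol to -6.3 kcal/mol in four cases of five, with -6.6 kcal/mol as its median; the step told here lies inside that range. Taking 6.6 kcal/mol off the electronic barrier of each of these steps gave the one with zero-point energy to within 0.4 kcal/mol in at least four cases in five: the margin to keep. 86.5 kcal/mol less 6.6 kcal/mol leaves 79.9 kcal/mol; computed: 79.7 kcal/mol; the gap, 0.2 kcal/mol, lies inside the margin.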